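As drawn in `C/[CH:8]=[CH:9]/[CH2:1][SiH:3](C)C>>C[C@@H:8]([CH:9]=[CH2:1])[SiH:3](C)C`, Si3 bears one hydrogen and two methyl groups, C1 is a methylene group between Si3 and C9, and C8, at the other end of the alkene, bears a methyl group and one hydrogen. As drawn, from left to right, this step is a 1,3-silyl shift of an allylsilane. The reactant `C/[CH:8]=[CH:9]/[CH2:1][SiH:3](C)C` is an open-chain molecule with a backbone of four carbons: the methyl carbon, C8, C9 and C1, with Si3 attached at the C1 end. Its one carbon-carbon double bond joins C8 and C9 and is drawn trans, with the methyl group on C8 and the methylene carbon C1 on opposite sides. C9 carries one hydrogen. The silicon atom has four neighbours: C1, two methyl carbons and a hydrogen. Four bonds change, and all of them lie among the atoms Si3, C1, C9 and C8. The Si3-C1 bond breaks, and a new Si3-C8 bond forms. C1-C9 rises to a double bond, and C9-C8 drops to a single bond. The silicon-hydrogen bond and the bonds from silicon to its two methyl groups are the same on both sides of the arrow, and reactant and product are isomers. In the product `C[C@@H:8]([CH:9]=[CH2:1])[SiH:3](C)C`, the double bond stands at the end of the chain, with C1 as a terminal methylene group. C8 bears the new bond to Si3 beside its methyl group, its hydrogen and C9; these four different neighbours make C8 a stereocentre, drawn as a single configuration. Counted from the reactant at its lowest located minimum: electronic energies, gas phase, geometries from B3LYP-D3(BJ)/def2-SVP throughout. 48.2 kcal/mol at M06-2X/def2-TZVP, 49.3 kcal/mol at ωB97M-V/def2-TZVP: this step's barrier moves by +1.1 kcal/mol between the two. The class's own record, 34 steps computed alike: a median move of +1.5 kcal/mol, eight of ten from +1.1 kcal/mol to +1.9 kcal/mol: this step lies at the lower edge of that span. The barrier at M06-2X/def2-TZVP with the class's median added came within 0.4 kcal/mol of the barrier at ωB97M-V/def2-TZVP in eight of ten or more of these steps: allow for as much on a next step of the class. For this step too the sum came within the allowance: 49.7 kcal/mol, 0.4 kcal/mol from its barrier at ωB97M-V/def2-TZVP.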